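`CO[C:2](=[CH2:7])/[CH:3]=[CH:1]/C.C[C:8]#[C:9]C#N>>CO[C:2]1=[CH:3][C@@H:1](C)[C:9](C#N)=[C:8](C)[CH2:7]1`

`CO[C:2](=[CH2:7])/[CH:3]=[CH:1]/OC(C)=O.C[C:8]#[C:9]C#N>>CO[C:2]1=[CH:3][C@H:1](OC(C)=O)[C:9](C#N)=[C:8](C)[CH2:7]1`

Read from left to right, both reactions drawn here are of one class: each is a Diels-Alder reaction with an alkyne as the dienophile.

The one change between the two structures is the group on C1: a methyl group in the methyl member, and in the acetoxy member an acetoxy group, attached through its ester oxygen. Each diene is a chain of four carbons running C7, C2, C3, C1, with double bonds at C7-C2 and C3-C1 and a methoxy group on C2. C7 is a methylene end, C3 carries one hydrogen, and C1 carries one hydrogen and the varied group. The alkyne is the same molecule in both reactions: C8 and C9 share the triple bond, C8 bears a methyl group and C9 a cyano group.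

In both members two bonds form, C7-C8 and C1-C9, and no bond is drawn as breaking. C7-C2 and C3-C1 drop to single bonds, C2-C3 rises to a double bond, and C8-C9 drops to a double bond. The varied group sits directly on C1, a diene end that gains a new bond to C9.

Each product is a six-membered ring of C2, C3, C1, C9, C8 and C7, with its double bonds at C2-C3 and C8-C9. The methoxy group stays on C2, the cyano group on C9 and the alkyne's methyl group on C8. C7 is now a ring methylene, and C1, a stereocentre as drawn, holds the varied group.

Two barriers that lie 1.0 kcal/mol or less apart count as too close to call; a barrier means, for both members, the height above the separated molecules; all barriers here are electronic energies in the gas phase; one set of geometries, from B3LYP-D3(BJ)/def2-SVP, serves both levels.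

For the methyl member the barrier at M06-2X/def2-TZVP is 22.8 kcal/mol, for the acetoxy member it is 20.6 kcal/mol, a gap of 2.2 kcal/mol with the acetoxy member as the lower.

The methyl member's barrier stands at 23.2 kcal/mol and the acetoxy member's at 20.8 kcal/mol at ωB97M-V/def2-TZVP: the acetoxy member has the lower barrier, by 2.4 kcal/mol.

The change from M06-2X/def2-TZVP to ωB97M-V/def2-TZVP moves the methyl member's barrier by +0.4 kcal/mol and the acetoxy member's by +0.2 kcal/mol; the gap, the acetoxy member's barrier less the methyl member's, goes from -2.2 kcal/mol to -2.4 kcal/mol: a move of 0.2 kcal/mol.

With 248 pairs of 278 reactions of this class counted, a single barrier moves by a median of 0.4 kcal/mol, the gap of a pair by a median of 0.2 kcal/mol, signs left aside; eight of ten gaps stay within 0.4 kcal/mol; the order that is called at M06-2X/def2-TZVP, in 150 pairs, stands at ωB97M-V/def2-TZVP in 142, is turned round in none and is too close to call in 8; this pair is one of those counted.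

With a further pair of the class in view, the estimate of the gap at ωB97M-V/def2-TZVP is the gap at M06-2X/def2-TZVP, to within 0.4 kcal/mol in eight cases of ten; a barrier by itself moves by 0.4 kcal/mol in the median, at least twice as far as a gap (0.2 kcal/mol); these numbers are on the change of level alone, not on how true either level is.

For this pair the gap's move is 0.2 kcal/mol: within the 0.4 kcal/mol that covers eight cases of ten; the pair's order holds: the acetoxy member has the lower barrier at M06-2X/def2-TZVP and at ωB97M-V/def2-TZVP.

How often such an estimate holds was counted on some computed cases of the class; for further cases it may hold less often.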